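`C[N+:5](C)([O-:8])[CH2:7][C:9]#[C:3]c1cccc(Cl)c1`

Question: what does "the barrier" of this one saddle point mean, and which numbers can be quoted for it?

Answer: C3-O8 has to form and C7-N5 has to break. The reaction as drawn is `C[N+:5](C)([O-:8])[CH2:7][C:9]#[C:3]c1cccc(Cl)c1>>C[N:5](C)[O:8][C:3](c1cccc(Cl)c1)=[C:9]=[CH2:7]`. As drawn, from left to right, this step is a [2,3] shift of propargylamine N-oxides to O-allenyl hydroxylamines.

On the left, N5 carries two methyl groups, the formal positive charge, the methylene carbon C7 and O8, which holds the formal negative charge. C7 is joined to C9, C9 is joined to C3 by a triple bond, and C3 bears the chlorophenyl ring. On the right, both formal charges are gone. O8 stands between N5 and C3, and C3, C9 and C7 form a chain of two cumulated double bonds that ends in a methylene group. C9-C7 rises to a double bond. C3-C9, drawn triple on the left, is drawn double on the right. The nitrogen-oxygen bond is drawn on both sides. So the oxygen takes a new partner at C3, and the nitrogen gives up C7.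

Three questions are open. From which point is the climb counted? How far do other methods move the number on the same structures? How far does a surrounding continuum move it?

One molecule stands on the left, so the count starts from that molecule. Start with the convention of this answer: here the level is ωB97M-V/def2-TZVP//B3LYP-D3(BJ)/def2-SVP in the gas phase, energies are told in electronic energy and a barrier is measured from the reactant at its lowest located minimum, save where something else is named. The calculation gives a barrier of 21.7 kcal/mol above the reactant at its lowest located minimum, in electronic energy at ωB97M-V/def2-TZVP//B3LYP-D3(BJ)/def2-SVP in the gas phase.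

The minimum at the reactant end of the path is a starting point of its own. The same saddle point carries a barrier of 19.3 kcal/mol above the minimum at the reactant end of the path, in electronic energy at ωB97M-V/def2-TZVP//B3LYP-D3(BJ)/def2-SVP in the gas phase.

Now keep the structures and change the method. One set of structures, the saddle point and the minima on both sides as optimised at B3LYP-D3(BJ)/def2-SVP, gives a barrier in electronic energy above the reactant at its lowest located minimum in the gas phase of 12.2 kcal/mol at B3LYP-D3(BJ)/def2-SVP, 13.2 kcal/mol at B3LYP-D3(BJ)/6-31G(d), 14.7 kcal/mol at PBE0-D3(BJ)/def2-SVP and 21.7 kcal/mol at ωB97M-V/def2-TZVP.

Two of these values can be set beside the value of the method that made the geometry. Going from B3LYP-D3(BJ)/def2-SVP to B3LYP-D3(BJ)/6-31G(d)//B3LYP-D3(BJ)/def2-SVP, in electronic energy in the gas phase, moves the barrier, counted from the reactant at its lowest located minimum, by 1.0 kcal/mol: the two values count as about the same. Going from B3LYP-D3(BJ)/def2-SVP to PBE0-D3(BJ)/def2-SVP//B3LYP-D3(BJ)/def2-SVP, in electronic energy in the gas phase, raises the barrier, counted from the reactant at its lowest located minimum, by 2.5 kcal/mol.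

The medium comes in as the final variation, with two solvents, each treated by two continuum models. At B3LYP-D3(BJ)/def2-SVP, in electronic energy, a conductor-like polarizable continuum model of acetonitrile in place of the gas phase raises the barrier, counted from the reactant at its lowest located minimum, by 4.1 kcal/mol, and at B3LYP-D3(BJ)/def2-SVP, in electronic energy, the SMD (solvation model based on density) continuum model of acetonitrile in place of the gas phase raises the barrier, counted from the reactant at its lowest located minimum, by 2.5 kcal/mol. For the second solvent, at B3LYP-D3(BJ)/def2-SVP, in electronic energy, a conductor-like polarizable continuum model of toluene in place of the gas phase raises the barrier, counted from the reactant at its lowest located minimum, by 2.4 kcal/mol, and at B3LYP-D3(BJ)/def2-SVP, in electronic energy, the SMD (solvation model based on density) continuum model of toluene in place of the gas phase raises the barrier, counted from the reactant at its lowest located minimum, by 1.5 kcal/mol.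

Where does the step lead? The path ends with a reaction energy that comes to -16.2 kcal/mol between the minima at the two ends of the path, in electronic energy at ωB97M-V/def2-TZVP//B3LYP-D3(BJ)/def2-SVP in the gas phase. The step also carries a reaction energy that comes to -22.8 kcal/mol between the minima at the two ends of the path, in electronic energy at B3LYP-D3(BJ)/def2-SVP in the gas phase.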